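Look at the reactant, `[H]/N=[C:1]1\[C:9](=O)[CH:7]1[CH3:8]`, and read off what sits where. You see a ring of three carbons. C1 carries an exocyclic imine nitrogen with its hydrogen, C9 carries a carbonyl oxygen, and C7 carries one hydrogen and the methyl carbon C8. Now look at the product, `N=[C:1]=[CH:7][C:9](=O)[CH3:8]`. The ring is gone, and the methyl carbon is bonded to the carbonyl carbon.

Which bonds have to change? C8-C7 breaks and C9-C1 breaks. C8-C9 forms. C7-C1, drawn single in the ring, rises to a double bond in the product, where C1 is doubly bonded to nitrogen as well.

What would you say about the saddle point from the drawings alone? A forecaster who saw only the structures reasoned that the ring bond between the imine carbon and the carbonyl carbon was the weak one. It reasoned that its rupture would create the cumulene character that sets off the methyl shift. That ring bond should therefore be greatly stretched at the saddle point, and it should be the further advanced of the two breaking bonds. The forecaster pictured the methyl group in a bridging position, so that its old bond would be only partly elongated. On the barrier, the forecaster argued that a bridging alkyl carbon would have to carry two partial bonds at once, which should make the shift costly. It thought that the imine nitrogen and the carbonyl oxygen would ease the redistribution of electrons at C1 and C9.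

The saddle point and the energies are the RGD1 data set's: electronic energies at B3LYP-D3/TZVP in the gas phase, each side as the set optimised it. The set assigned the saddle point to this reaction with a trained classifier and reports no path followed from it at a DFT level. Bond orders (Wiberg, IAO basis) and IAO charges are ours, at B3LYP-D3(BJ)/def2-SVP on the set's geometries. The set lists the step the other way round, so the barrier at the set's level is counted from the set's energies of the saddle point and of the side told here as the reactant.

How long are the three bonds at the saddle point? The optimised structure has 2.33 Å for C8-C7 and 1.64 Å for C9-C1 and 2.13 Å for C8-C9 at the transition state. For the methyl group's old bond, the forecast of 1.88 Å for C8-C7 came out 0.45 Å too short. On the ring bond: the forecast of 2.20 Å for C9-C1 came out 0.56 Å too long.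

How far has each bond come? In shares of the change, C8-C7 has made 66% of its change in bond order, and C9-C1 has made 33% of its change in bond order. The new bond to the methyl carbon comes next: C8-C9 has made 28% of its change in bond order. The blind forecast that C9-C1 would be further along than C8-C7 at the transition state does not hold: C8-C7 is further along than C9-C1 at the transition state. And where does the saddle point stand between the two sides? On average the three forming and breaking bonds stand at 42% of their change in bond order at the transition state, and this is a central transition state.

How high is the climb? The calculation finds a barrier of 65.1 kcal/mol above the reactant. As to its height, the blind forecast of 38.0 kcal/mol for the barrier came out 27.1 kcal/mol too low. Setting the two sides against each other yields a -40.7 kcal/mol reaction energy. For the way back you have a reverse barrier above the product that comes to 105.8 kcal/mol.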